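The reactant `C=[C:7]=[C:1](O)[C:5]1(C)[CH2:3]O1` is an oxirane whose quaternary carbon C5 carries a methyl group and, through C1, an allene. C1 bears the hydroxyl group and is doubly bonded to C7, the central carbon of the allene, which in turn holds a terminal methylene group. The other carbon of the three-membered ring is the methylene C3, bonded to the ring oxygen and to C5. In the product `C=[C:7]1[CH2:3]O[C:5](C)=[C:1]1O` the oxygen still holds both C3 and C5, but it now sits in a five-membered ring with an exocyclic methylene group on C7. Read with labels, `C=[C:7]=[C:1](O)[C:5]1(C)O[CH2:3]1>>C=[C:7]1[C:1](O)=[C:5](C)O[CH2:3]1`, the change is this: C5-C3 breaks and C3-C7 forms, while C5-C1 rises to a double bond and C1-C7 drops to a single bond. The reacting atoms C3, C5, C1 and C7 form a ring of four atoms at the transition state.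

The forecaster reasoned that a shift of a saturated carbon across three atoms would be geometrically awkward, so that the two bond changes should be spread out along the path. It thought that C5-C3 would stretch ahead of the other, with the ring oxygen expected to support C3 and the allene expected to take up what develops at C5. Only then, in the forecaster's view, would C7 come to C3 and close the new ring, which should give a path in two stages: an opening, then a descent in which the new bond is made. The forecaster argued that the electronic assistance would ease the cleavage, but that a whole carbon-carbon bond would still have to be paid for, and it guessed the barrier on that balance. It expected the transition state to be central.

Following the path requires two conventions. For energies, the level is B3LYP-D3(BJ)/def2-SVP in the gas phase and the energies are given in electronic energy, unless something else is named; a barrier is counted from the minimum at the reactant end of the path. For the bonds, charges are IAO charges and bond orders are Wiberg bond orders in the IAO basis.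

The place to look at is the top of the profile, where both distances from C3 matter: at 34% of the stretch of the path in which the bonds change the electronic energy at B3LYP-D3(BJ)/def2-SVP in the gas phase is 47.9 kcal/mol above the minimum at the reactant end of the path, with C3-C7 at 2.38 Å (bond order 0.27), C5-C3 at 1.89 Å (0.53). The climb comes out as a 47.9 kcal/mol barrier in electronic energy above the minimum at the reactant end of the path at B3LYP-D3(BJ)/def2-SVP in the gas phase, and beside it the calculation gives a 52.4 kcal/mol barrier in electronic energy above the minimum at the reactant end of the path at ωB97M-V/def2-TZVP//B3LYP-D3(BJ)/def2-SVP in the gas phase. On the height, the blind forecast of 31.0 kcal/mol for the barrier in electronic energy above the minimum at the reactant end of the path at B3LYP-D3(BJ)/def2-SVP in the gas phase came out 16.9 kcal/mol too low. As to where the saddle point lies, the blind forecast that the transition state would be central does not hold: judged by how far the bond changes have come, the transition state is early.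

Beyond the summit the question is what remains between C3 and its old partner C5, and what C3 has by then with C7. The calculation shows that at 76% of the stretch of the path in which the bonds change the electronic energy at B3LYP-D3(BJ)/def2-SVP in the gas phase is 15.9 kcal/mol above the minimum at the reactant end of the path, with C3-C7 at 2.01 Å (bond order 0.77), C5-C3 at 2.11 Å (0.07).

What does the profile say about stages? The blind forecast that the path would run in two stages does not hold: the path runs in one stage. Concerning the sequence of the two bonds, the forecast that C5-C3 would change before C3-C7 along the path has the numbers leaning in its favour: they put C5-C3 ahead, though not by enough on every measure for a firm call.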